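`O=[c:6]1[o:1][c:3](-c2ccc(-c3cc(F)cc(F)c3)o2)[n:4][s:9]1>>O=[C:6]=[O:1].Fc1cc(F)cc(-c2ccc([C:3]#[N+:4][S-:9])o2)c1`

`O=[c:6]1[o:1][c:3](-c2ccc(Oc3ccccc3)o2)[n:4][s:9]1>>O=[C:6]=[O:1].c1ccc(Oc2ccc([C:3]#[N+:4][S-:9])o2)cc1`

As drawn, from left to right, either reaction is a loss of carbon dioxide from a 1,3,4-oxathiazol-2-one to a nitrile sulfide.

Same in both the 3,5-difluorophenyl member, drawn first, and the phenoxy member, drawn second: the reacting core. Each starting molecule holds a five-membered ring of two carbons, one oxygen, one nitrogen and one sulfur. Going round it: O1, C3, N4, S9, C6, and back to O1. C6 sits between O1 and S9 and carries a carbonyl oxygen outside the ring. C3 sits between O1 and N4 and carries a furan ring through a carbon-carbon single bond.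

Two ring bonds break in both reactions, C3-O1 and S9-C6, and no bond forms between atoms that start apart. In the drawn products, C6-O1 is a double bond and C3-N4 a triple bond. One product is carbon dioxide, built from C6, O1 and the carbonyl oxygen. The other is the nitrile sulfide: the furan stays on C3, N4 bears a formal positive charge and the terminal S9 a formal negative charge.

The one group that changes stands on the furan, at the other carbon next to the furan oxygen, opposite the carbon that holds C3. In the 3,5-difluorophenyl member, that furan carbon is bonded directly to a phenyl ring with two fluorines. In the phenoxy member, an oxygen links it to an unsubstituted phenyl ring. Either way, the group stands on none of the reacting atoms and next to none of them: the furan lies between it and C3.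

A barrier means, for both members, the height above the reactant at its lowest located minimum; gaps of 1.0 kcal/mol or less are left uncalled; the kind of energy and the medium stay the same throughout: electronic energy, in the gas phase; one set of geometries, from B3LYP-D3(BJ)/def2-SVP, serves both levels.

At B3LYP-D3(BJ)/def2-SVP one finds a barrier of 35.4 kcal/mol for the 3,5-difluorophenyl member and of 32.3 kcal/mol for the phenoxy member; between the two lies a gap of 3.1 kcal/mol, the phenoxy member being the lower.

For the 3,5-difluorophenyl member the barrier at ωB97M-V/def2-TZVP is 43.9 kcal/mol, for the phenoxy member it is 37.8 kcal/mol, a gap of 6.1 kcal/mol with the phenoxy member as the lower.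

From B3LYP-D3(BJ)/def2-SVP to ωB97M-V/def2-TZVP the 3,5-difluorophenyl member's barrier moves by +8.5 kcal/mol and the phenoxy member's by +5.5 kcal/mol: the gap (the phenoxy member's barrier less the 3,5-difluorophenyl member's) goes from -3.1 kcal/mol to -6.1 kcal/mol and so moves by 3.0 kcal/mol.

Among 189 counted pairs that 157 reactions of the class form, the sizes of the moves have these medians: 7.5 kcal/mol for a barrier, 0.4 kcal/mol for a gap; for eight of ten gaps the move is 1.0 kcal/mol or less; of the 73 pairs whose gap is called at B3LYP-D3(BJ)/def2-SVP, the order is kept at ωB97M-V/def2-TZVP by 71, turned round by none and too close to call for 2; this pair is among those counted.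

Should a further pair of this class come up, the estimate of the gap at ωB97M-V/def2-TZVP is the gap at B3LYP-D3(BJ)/def2-SVP, to within 1.0 kcal/mol in eight cases of ten; against a gap's 0.4 kcal/mol, a barrier's own median move is 7.5 kcal/mol: twice as much or more; these numbers leave aside how near either level comes to the truth.

With 3.0 kcal/mol, the move of this pair's gap lies beyond the 1.0 kcal/mol that eight of ten keep; the pair's order holds: the phenoxy member has the lower barrier at B3LYP-D3(BJ)/def2-SVP and at ωB97M-V/def2-TZVP.

How often such an estimate holds was counted on some computed cases of the class; for further cases it may hold less often.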